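Student: How high is the barrier when the three-membered ring opens onto the acid, and what does the saddle point look like?

Let us begin with what a forecaster had to go on. It had the drawn structures, the list of bonds that change, the level and the medium, and no computed number at all. The reaction is `C[C:7](O)=[O:5].O[C:8]1([OH:3])N[CH2:4]1>>C[C:7](O)([OH:5])[CH2:4]N[C:8](O)=[O:3]`, and partner A is `O[C:8]1([OH:3])[CH2:4]N1`, which bears H3, O3, C4 and C8, and partner B is `C[C:7](=[O:5])O`, which bears O5 and C7. In the drawing, C4, C8 and the nitrogen make up a ring of three atoms, and C8 carries two hydroxyl groups. C7-C4 forms and O5-H3 forms, while C4-C8 breaks and O3-H3 breaks. At the transition state the reacting atoms H3, O3, C8, C4, C7 and O5 form a ring of six atoms.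

The forecaster reasoned that stretching a bond of the small ring should cost less than breaking an ordinary carbon-carbon bond. It also expected a pull from the carbamic acid group that appears at C8. Against this, the forecaster argued that C4 would have to take on carbanion-like character with nothing to stabilise it. The forecaster judged that the tetrahedral carbon made at C7 would not be favourable by itself. It expected that moving a carbon-carbon bond in this way would demand much reorganisation all at once, and that is how it came to its barrier. For the geometry, the forecaster pictured the ring bond as clearly stretched, and it expected the new bond to C7 to be the longer of the two. The forecaster thought that the breaking and forming bonds would be about equally advanced and that the energetic drive would be moderate, so it expected a transition state in the middle of the path.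

Now to the calculation, starting with geometry. At the reactant end the ring bond is ordinary, with C4-C8 measuring 1.48 Å at the reactant end of the path. The optimised saddle point has C4-C8 measuring 1.83 Å at the transition state. On this bond, the forecast of 2.10 Å for C4-C8 was 0.27 Å too long. The carbon-carbon contact between the two partners comes next, and the same structure shows C7-C4 measuring 2.30 Å. The forecast of 2.20 Å for C7-C4 was 0.10 Å too short, which counts as a hit. The hydrogen sits between its two oxygens, with O5-H3 measuring 1.10 Å and O3-H3 measuring 1.31 Å.

How far has each bond come? A word on definitions: bond orders are Wiberg bond orders in the IAO basis and charges are IAO charges, at B3LYP-D3(BJ)/def2-SVP. By that count, C7-C4 has made 34% of its change in bond order at the transition state, and C4-C8 has made 51% of its change in bond order. For the two bonds to hydrogen, O5-H3 has made 61% of its change in bond order, and O3-H3 has made 57% of its change in bond order. The computed summary is that on average the four forming and breaking bonds stand at 51% of their change in bond order. As to where the saddle point lies, the blind forecast that the transition state would be central holds: the transition state is central.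

Last, the energy you asked about. The convention is this: unless something else is named, an energy here is an electronic energy at ωB97M-V/def2-TZVP on geometries from B3LYP-D3(BJ)/def2-SVP in the gas phase, and a barrier is counted from the complex of the two partners. The path ends at a reaction energy of -30.1 kcal/mol in electronic energy between the minima at the two ends of the path at ωB97M-V/def2-TZVP//B3LYP-D3(BJ)/def2-SVP in the gas phase. The climb to the saddle point comes out as a barrier of 47.1 kcal/mol in electronic energy above the complex of the two partners at ωB97M-V/def2-TZVP//B3LYP-D3(BJ)/def2-SVP in the gas phase. Set against that number, the blind forecast of 40.0 kcal/mol for the barrier in electronic energy above the complex of the two partners at ωB97M-V/def2-TZVP//B3LYP-D3(BJ)/def2-SVP in the gas phase was 7.1 kcal/mol too low.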